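Take the two molecules as drawn, and look first at what sits on the reacting atoms. You have `C[C:2](C)=[S+:1][O-:7]`, where C2 bears two methyl groups and is double-bonded to S1, and S1 bears O7, with a formal plus on sulfur and a formal minus on oxygen. Beside it stands `C[C:4]#[C:6]c1cccc(C#N)c1`, where C4 carries a methyl group and C6 carries an aryl ring, and that ring has a cyano group meta to C6. Neither alkyne carbon carries a hydrogen.

Which atoms can meet? C2 and O7 are the two ends of a three-atom unit with S1 in the middle, and C4 and C6 are the two carbons of the triple bond. Each end of the unit needs one alkyne carbon, so two pairings exist. On path 2 the new bonds are C2-C6 and O7-C4, and the product is `C[C:4]1=[C:6](c2cccc(C#N)c2)[C:2](C)(C)[S:1][O:7]1`. On path 1 the new bonds are C2-C4 and O7-C6, and the product is `C[C:4]1=[C:6](c2cccc(C#N)c2)[O:7][S:1][C:2]1(C)C`. On both paths C2-S1 drops to a single bond, and the triple bond between C4 and C6 drops to a double bond. At the transition state the reacting atoms form a ring of five atoms on either path.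

What would you guess from the structures alone? The forecaster reasoned that a bond from C2 to C4 would leave the incipient charge on C6, where the aryl ring could spread it. The forecaster reasoned that C2 with its two methyl groups would bond to the methyl-bearing C4 with less trouble than to the aryl-bearing C6. The forecaster argued that path 2 would have to set the flat ring against those two methyl groups and would leave the incipient charge on the methyl-bearing carbon. The forecaster expected that path 1 would have the lower barrier, and that the gap between the two would be clear.

Now the energies: barriers are counted from the separated molecules; unless something else is named they are given in electronic energy, in the gas phase, at ωB97M-V/def2-TZVP//B3LYP-D3(BJ)/def2-SVP. On the order of the two paths, the blind forecast that path 1 would have the lower barrier does not hold: the barrier in electronic energy above the separated molecules at ωB97M-V/def2-TZVP//B3LYP-D3(BJ)/def2-SVP in the gas phase on path 2, 22.6 kcal/mol, is lower than that on path 1, 26.0 kcal/mol. The blind forecast of 2.5 kcal/mol for the gap by which path 1 would lie below the other, both barriers taken in electronic energy above the separated molecules at ωB97M-V/def2-TZVP//B3LYP-D3(BJ)/def2-SVP in the gas phase, came out 5.9 kcal/mol too large. In the calculation, the barrier in electronic energy above the separated molecules at ωB97M-V/def2-TZVP//B3LYP-D3(BJ)/def2-SVP in the gas phase of path 1 lies 3.4 kcal/mol above that of path 2. Path 2 is favoured over path 1, of the paths computed. You can set a second pair of barriers beside these: the barrier in electronic energy above the separated molecules at B3LYP-D3(BJ)/def2-SVP in the gas phase on path 1, 16.0 kcal/mol, is higher than that on path 2, 12.2 kcal/mol.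

What about the far end of each path, the two rings themselves? The reaction energy in electronic energy between the separate, relaxed molecules of the two sides at ωB97M-V/def2-TZVP//B3LYP-D3(BJ)/def2-SVP in the gas phase on path 2, -47.0 kcal/mol, is lower than that on path 1, -45.1 kcal/mol.

Next, how far have the new bonds come at each saddle point? Terms first: by bond order is meant the Wiberg bond order in the IAO basis, by charge the IAO charge, at B3LYP-D3(BJ)/def2-SVP. Take path 2 to begin with. C2-C6 stands at 28% of its change in bond order at the transition state of path 2, and O7-C4 stands at 35% of its change in bond order. Now go to path 1 and ask the same of its two new bonds. C2-C4 stands at 39% of its change in bond order at the transition state of path 1, and O7-C6 stands at 23% of its change in bond order. At the transition state of path 1, O7-C6 is less advanced than C2-C4. And where do the two saddle points stand along their paths? The transition state is early in both paths.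

What do the atoms carry at these points? Begin with the alkyne, and in each pair below name the carbon taking the bond from C2, then the carbon taking the bond from O7. The alkyne carbons of path 2 carry -0.14 e on C6 at the transition state of path 2 and 0.09 e on C4. Those of path 1 carry -0.07 e on C4 at the transition state of path 1 and 0.01 e on C6. Now go to the two ends of the three-atom unit and set the paths side by side, atom by atom. For the carbon end, the charge on C2 at the transition state of path 2, -0.08 e, and that at the transition state of path 1, -0.09 e, are about the same. For the oxygen end, the charge on O7 at the transition state of path 1, -0.72 e, is more negative than that at the transition state of path 2, -0.68 e.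

Does the charge on O7 at the transition state go along with the barrier here?

In this pair the lower barrier in electronic energy above the separated molecules at ωB97M-V/def2-TZVP//B3LYP-D3(BJ)/def2-SVP in the gas phase goes with the less negative charge on O7 at the transition state.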